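`O=[C:2]1C[N:9]=[CH:7][O:5]1`

Two bonds carry the change as drawn: C2-N9 forms and C2-O5 breaks. In the reactant `O=[C:2]1C[N:9]=[CH:7][O:5]1` the carbonyl carbon C2 is held in a five-membered ring by the ring oxygen O5, and O5 is joined in turn to C7, which is doubly bonded to N9. In the product `O=[C:2]1C[N:9]1[CH:7]=[O:5]` C2 is bonded to N9, so that a three-membered ring of C2, the methylene carbon and N9 results, and C7 with O5 hangs from N9 as a formyl group.

What happens to the two bonds in between? In the drawn structures N9-C7 drops to a single bond, while C7-O5 rises to a double bond. Four bonds therefore change in this one step.

Which atoms take part at the saddle point? They are C2, O5, C7 and N9, and there the reacting atoms form a ring of four atoms. C2 passes from one end of the O5, C7, N9 chain to the other.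

Where do the geometries come from? The saddle point and the minima on both sides of it were optimised at B3LYP-D3(BJ)/def2-SVP in the gas phase; each of the other levels is a single point on those geometries. On the energies, what follows is electronic energy at B3LYP-D3(BJ)/def2-SVP in the gas phase wherever nothing else is named, with each barrier counted from the minimum at the reactant end of the path.

How high is the climb from the five-membered ring to that four-atom ring, and how does the number depend on the level? The calculation gives the answer for all three levels: on the geometries optimised at B3LYP-D3(BJ)/def2-SVP, the saddle point's and those of the minima on both sides, the barrier in electronic energy above the minimum at the reactant end of the path in the gas phase comes to 53.6 kcal/mol at M06-2X/def2-TZVP, 53.6 kcal/mol at ωB97M-V/def2-TZVP and 54.3 kcal/mol at B3LYP-D3(BJ)/def2-SVP.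

What does the product cost against the reactant? At the geometry's own level the calculation gives a reaction energy of 30.9 kcal/mol in electronic energy between the minima at the two ends of the path at B3LYP-D3(BJ)/def2-SVP in the gas phase. The first of the two single-point levels gives a reaction energy of 33.4 kcal/mol in electronic energy between the minima at the two ends of the path at M06-2X/def2-TZVP//B3LYP-D3(BJ)/def2-SVP in the gas phase. The second gives a reaction energy of 35.3 kcal/mol in electronic energy between the minima at the two ends of the path at ωB97M-V/def2-TZVP//B3LYP-D3(BJ)/def2-SVP in the gas phase.

How much does the barrier move against the level of the geometry? For the first functional, going from B3LYP-D3(BJ)/def2-SVP to M06-2X/def2-TZVP//B3LYP-D3(BJ)/def2-SVP, in electronic energy in the gas phase, moves the barrier, counted from the minimum at the reactant end of the path, by 0.6 kcal/mol, which counts as about the same. For the second, going from B3LYP-D3(BJ)/def2-SVP to ωB97M-V/def2-TZVP//B3LYP-D3(BJ)/def2-SVP, in electronic energy in the gas phase, moves the barrier, counted from the minimum at the reactant end of the path, by 0.6 kcal/mol, which counts as about the same.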